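At the reactant end of the path stand the two molecules on the left of this reaction: `O=C1CC[N+:3](=[CH2:2])[N-:9]1.C[C:4]#[C:5]c1ccccc1Cl>>C[C:4]1=[C:5](c2ccccc2Cl)[N:9]2C(=O)CC[N:3]2[CH2:2]1`. One of them, `O=C1CC[N+:3](=[CH2:2])[N-:9]1`, is a five-membered ring of a carbonyl carbon, two methylene carbons, N3 and N9. N3 bears the positive formal charge and a double bond to the exocyclic carbon C2; N9, bonded to N3 and to the carbonyl carbon, bears the negative formal charge. C2 and N9 are thus the two ends of a chain of three atoms, C2, N3 and N9. The other molecule, `C[C:4]#[C:5]c1ccccc1Cl`, holds the triple bond C4-C5, with a methyl group on C4 and a chlorophenyl group on C5, the chlorine standing on the ring carbon next to the one bonded to C5.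

On the right stands `C[C:4]1=[C:5](c2ccccc2Cl)[N:9]2C(=O)CC[N:3]2[CH2:2]1`. Its new five-membered ring runs through C2, N3, N9, C5 and C4, and it shares N3 and N9 with the old ring. Two bonds form, C2-C4 and N9-C5. C2-N3 drops to a single bond. C4-C5, triple on the left, is double on the right.

As drawn, from left to right, this step is a 1,3-dipolar cycloaddition of an azomethine imine to an alkyne.

Unless something else is named, an energy here is an electronic energy at B3LYP-D3(BJ)/def2-SVP in the gas phase and a barrier is counted from the complex of the two partners. Throughout, bond orders are Wiberg bond orders in the IAO basis.

Where on the path does the transition state lie? The transition state lies at 28% of the stretch of the path in which the bonds change. At that place the atoms to look at are C2 and C4, and N9 and C5: the point at 28% of the stretch of the path in which the bonds change has an electronic energy at B3LYP-D3(BJ)/def2-SVP in the gas phase of 13.7 kcal/mol above the complex of the two partners, with 2.09 Å for C2-C4 (bond order 0.39), 2.52 Å for N9-C5 (0.17). The climb comes out as a barrier of 13.7 kcal/mol at B3LYP-D3(BJ)/def2-SVP in the gas phase, in electronic energy, above the complex of the two partners. Beside it stands a barrier of 17.7 kcal/mol at ωB97M-V/def2-TZVP//B3LYP-D3(BJ)/def2-SVP in the gas phase, in electronic energy, above the complex of the two partners.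

How far have the two forming bonds come at this saddle point? At the transition state the two forming bonds stand, on average, at 27% of their change in bond order; under 40% counts as early and over 60% as late, so it is early; the per cent of the stretch measures something else, the place on the way. Which of the two new bonds has come further there? At the transition state, C2-C4 is further along than N9-C5.

Do C2-C4 and N9-C5 change together or one after the other? Along the path N9-C5 lags behind C2-C4. C2-C4 reaches half of its change at 34% of the stretch of the path in which the bonds change, and N9-C5 reaches half of its change at 68% of that stretch. The path has a single stage.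

The next atoms to look at are N9 and C5, with C2 and C4 beside them: the point at 75% of the stretch of the path in which the bonds change has an electronic energy at B3LYP-D3(BJ)/def2-SVP in the gas phase of 8.9 kcal/mol below the complex of the two partners, with 1.56 Å for C2-C4 (bond order 0.93), 1.91 Å for N9-C5 (0.63). From the point at 75% of that stretch the energy has 35.6 kcal/mol yet to fall to the minimum at the product end of the path. The calculation gives a -44.5 kcal/mol reaction energy at B3LYP-D3(BJ)/def2-SVP in the gas phase, in electronic energy, between the minima at the two ends of the path.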